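What has to happen to the atoms in `C[Si-:5](C)[S@H+:3]CCc1ccccc1>>C[SiH:5](C)[S:3]CCc1ccccc1`, and how hard is it?

Two bonds are at stake: Si5-H3 forms and S3-H3 breaks. As drawn, from left to right, this step is a shift of a hydrogen from sulfur to silicon in the Lewis adduct of a silylene with a single thiol molecule, the second half of the insertion into the S-H bond, computed in the gas phase. On the left of the drawing, Si5 carries two methyl groups and a formal negative charge and is bonded to S3. S3 carries the formal positive charge, the hydrogen H3 and a chain of two methylene groups ending in a phenyl ring. On the right both formal charges are gone and the former H3 stands on Si5. So H3 has to cross between two bonded neighbours.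

Three things are open. How long are the two bonds at the saddle point? How far has each come? How high is the climb, and where does the step end?

Take the lengths. The path begins with S3-H3 at 1.35 Å at the reactant end of the path. The optimised transition state has 1.67 Å for Si5-H3 and 1.65 Å for S3-H3 at the transition state. The path closes with Si5-H3 at 1.49 Å at the product end of the path.

Now, how far has each bond come? Charges are IAO charges and bond orders are Wiberg bond orders in the IAO basis, at B3LYP-D3(BJ)/def2-SVP. The saddle point carries an Si5-H3 bond order of 0.53 at the transition state and an S3-H3 bond order of 0.42. Si5-S3 is drawn single on both sides of the reaction, and the calculation gives it an Si5-S3 bond order of 0.66. Has one of the two changing bonds got ahead of the other? Si5-H3 and S3-H3 are about equally far along at the transition state, and on average the two forming and breaking bonds stand at 60% of their change in bond order at the transition state. Where does the saddle lie between the two ends? Here the saddle point is central, and along the path the bonds change in one stage.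

What happens to the charge as H3 crosses? The path leads from Si5 with a charge of 0.30 e at the reactant end of the path to Si5 with a charge of 0.55 e at the transition state. For sulfur it leads from S3 with a charge of 0.14 e at the reactant end of the path to S3 with a charge of -0.11 e at the transition state.

That leaves the height of the climb and the end of the step. What follows is free energy (harmonic, 1 M) at PBE0-D3(BJ)/def2-SVP on geometries from B3LYP-D3(BJ)/def2-SVP in the gas phase, with each barrier counted from the minimum at the reactant end of the path, wherever nothing else is named. The step has a barrier of 4.3 kcal/mol in free energy (harmonic, 1 M) above the minimum at the reactant end of the path at PBE0-D3(BJ)/def2-SVP//B3LYP-D3(BJ)/def2-SVP in the gas phase. It ends with a reaction energy that comes to -56.3 kcal/mol in free energy (harmonic, 1 M) between the minima at the two ends of the path at PBE0-D3(BJ)/def2-SVP//B3LYP-D3(BJ)/def2-SVP in the gas phase.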